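Methyl groups and a trifluoroacetyl group stand on or next to the reacting atoms of `C[N+:4](=[CH2:1])[N-:7]C(=O)C(F)(F)F.C/[CH:2]=[CH:9]/C>>C[N:4]1[CH2:1][C@H:2](C)[C@@H:9](C)[N:7]1C(=O)C(F)(F)F`. The step drawn here, read from left to right, is a 1,3-dipolar cycloaddition of an azomethine imine to an alkene. In `[CH2:1]=[N+:4](C)[N-:7]C(=O)C(F)(F)F`, N4 carries a formal positive charge, a methyl group and a double bond to the methylene carbon C1. N4 is bonded directly to N7, which carries a formal negative charge and the trifluoroacetyl group. The acyl carbon of that group bears the carbonyl oxygen and a trifluoromethyl group. The alkene `C/[CH:2]=[CH:9]/C` has the trans geometry: C2 and C9 are joined by the double bond, and each bears one methyl group and one hydrogen. Two bonds form. The C1-C2 bond forms at the methylene end, and the N7-C9 bond forms at the negatively charged nitrogen. C1-N4 drops to a single bond, and C2-C9 drops to a single bond. The product `C[C@@H:9]1[C@@H:2](C)[CH2:1][N:4](C)[N:7]1C(=O)C(F)(F)F` is a five-membered ring of N4, C1, C2, C9 and N7, and neither nitrogen in it has a formal charge. C2 and C9 are stereocentres in this ring. No structure was relaxed in a solvent model: each such model acts on the gas-phase geometries as they are; the zero of every barrier is the separated molecules; all barriers rest on electronic energies from B3LYP-D3(BJ)/def2-SVP. For this step the calculation gives a barrier of 5.0 kcal/mol in the gas phase and of 6.4 kcal/mol in a conductor-like polarizable continuum model of toluene; that makes a shift of +1.4 kcal/mol. Looking at all 222 counted steps of this class, a median shift of +1.6 kcal/mol is found, and a span of +0.8 kcal/mol to +2.6 kcal/mol for eight of ten; this step belongs to those counted and lies within that span. For a further step that belongs to this class, add 1.6 kcal/mol to its barrier in the gas phase to estimate the one in the conductor-like model of toluene, plus or minus 1.0 kcal/mol, the farthest that the span runs from its median; no error of a continuum model is in that margin, only the spread of the shift; the margin of this class is larger than half of its median shift (1.0 kcal/mol against 1.6 kcal/mol): in eight of ten counted steps the barrier shifts the same way, by +0.8 kcal/mol at one end and +2.6 kcal/mol at the other. Carried out on this step, the rule gives 5.0 kcal/mol plus 1.6 kcal/mol, that is 6.6 kcal/mol, while the conductor-like model of toluene gives 6.4 kcal/mol; the two lie 0.2 kcal/mol apart, inside the margin; without the 1.6 kcal/mol of the rule the gap is 1.4 kcal/mol.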